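`c1ccc(C[C:2]2=[CH:5][CH:7]=[CH:8][C@@H:1]2[SiH3:3])cc1`

On C1 of the reactant `c1ccc(C[C:2]2=[CH:5][CH:7]=[CH:8][C@@H:1]2[SiH3:3])cc1` stand the silyl group, whose silicon is Si3, and one hydrogen; C1 is the saturated carbon of the ring. C2, bonded to C1, carries a benzyl group: a methylene unit that links the ring to a phenyl ring. C8, the neighbour of C1 on the other side, carries one hydrogen and no group. C5 and C7 lie between C2 and C8 and carry one hydrogen each. The carbon ring of the reactant has five members and two double bonds. As drawn, one double bond joins C2 to C5 and the other joins C7 to C8.

The silyl group moves from one ring carbon to its neighbour, on the side of C1 that faces away from the benzyl-bearing carbon: Si3-C8 forms and Si3-C1 breaks, so Si3 ends up on C8. The three hydrogens on Si3 travel with it, and the hydrogen on C1 stays in place. The double bonds of the ring shift in the same step: C1-C2 rises to a double bond, C7-C5 rises to a double bond, C8-C7 drops to a single bond, and C5-C2 drops to a single bond. The ring stays closed, and the product `c1ccc(C[C:2]2=[CH:1][C@@H:8]([SiH3:3])[CH:7]=[CH:5]2)cc1` is an isomer of the reactant. Its saturated ring carbon is C8, which bears the silyl group and one hydrogen. C1 is now a doubly bonded ring carbon with one hydrogen, and it stands between C8 and C2. C2 still carries the benzyl group, whose methylene unit and phenyl ring are unchanged. The two groups, on adjacent ring carbons in the reactant, now have C1 between them.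

A card of this reaction's class is counted over 43 reactions that we have computed ourselves, each with a path that joins its two ends; each is, as drawn, a [1,5]-sigmatropic shift of a silyl group around a cyclopentadiene ring; all of them are computed here along the path that moves the silyl group from the saturated ring carbon to the neighbouring ring carbon on the side away from the ring's other group, and start from a 5-(dimethylsilyl)cyclopentadiene with a group at position 1, a 5-silylcyclopentadiene with a group at position 1 or a 5-(trimethylsilyl)cyclopentadiene with a group at position 1. At ωB97M-V/def2-TZVP//B3LYP-D3(BJ)/def2-SVP in the gas phase, all energies are electronic; a barrier counts from the minimum at the reactant end of the path. From 12.3 kcal/mol to 14.3 kcal/mol run the middle eight tenths of the card's barriers; the median of all is 12.8 kcal/mol. With each member left out in turn, the median of the others misses its barrier by 0.7 kcal/mol on the mean and comes within two kcal/mol for 91% of them. Made without this reaction, the estimate is 12.8 kcal/mol. Its calculated barrier is 12.8 kcal/mol. That lies inside the span of the card's middle eight tenths. The estimate came out exactly right, to the tenth; the card's mean error is 0.7 kcal/mol. At the saddle point, for Si3-C8 the card's middle eight tenths run from 2.14 Å to 2.20 Å, the card's estimate is 2.15 Å, the calculated length 2.14 Å; for Si3-C1 the card's middle eight tenths run from 2.14 Å to 2.19 Å, the card's estimate is 2.16 Å, the calculated length 2.16 Å. Judged by how far the bond changes have come, the transition state is central.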